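Let us put the step on the board, labels and all: `c1ccc(-[c:8]2[n:2][n:1][n:9](-c3ccoc3)[n:3]2)cc1>>c1ccc([C:8]#[N+:3][N-:9]c2ccoc2)cc1.[N:2]#[N:1]`. C8-N2 and N9-N1 have to break. As for bonds to be made, the drawing marks no new pair of atoms: C8 and N3 are joined on both sides, N1 and N2 are joined on both sides, and on the right each of these pairs carries a triple bond. The left-hand molecule has a five-membered ring of four nitrogens and one carbon. C8 bears the phenyl group, and N9 bears a furan ring through one of its carbons. Once our two bonds are gone, the ring is open and we have a chain running from C8 through N3 to N9, with a formal plus charge on N3 and a formal minus charge on N9, while N1 and N2 leave as dinitrogen.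

As drawn, from left to right, this step is a loss of dinitrogen from a 2,5-disubstituted tetrazole to a nitrile imine.

We have two questions for the board. How high is the saddle point between these two sides? And how far does that number differ from one level to another? The saddle point and the minima on both sides were optimised at B3LYP-D3(BJ)/def2-SVP, and every other level we write down is a single point on those structures.

Here we fix the convention: barriers are counted from the reactant at its lowest located minimum; unless something else is named they are given in electronic energy, in the gas phase, at B3LYP-D3(BJ)/def2-SVP. Our row of barriers opens with a barrier of 39.1 kcal/mol in electronic energy above the reactant at its lowest located minimum at B3LYP-D3(BJ)/def2-SVP in the gas phase. Beside it we write a barrier of 39.1 kcal/mol in electronic energy above the reactant at its lowest located minimum at B3LYP/def2-SVP//B3LYP-D3(BJ)/def2-SVP in the gas phase. The third entry is a barrier of 38.4 kcal/mol in electronic energy above the reactant at its lowest located minimum at B3LYP/6-31G(d)//B3LYP-D3(BJ)/def2-SVP in the gas phase. The row closes with a barrier of 47.9 kcal/mol in electronic energy above the reactant at its lowest located minimum at PBE0-D3(BJ)/def2-SVP//B3LYP-D3(BJ)/def2-SVP in the gas phase.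

The two sides as separate molecules get a row of their own. This one opens with a reaction energy of 22.3 kcal/mol in electronic energy between the separate, relaxed molecules of the two sides at B3LYP-D3(BJ)/def2-SVP in the gas phase. Its second entry is a reaction energy of 18.1 kcal/mol in electronic energy between the separate, relaxed molecules of the two sides at B3LYP/def2-SVP//B3LYP-D3(BJ)/def2-SVP in the gas phase. Then comes a reaction energy of 19.9 kcal/mol in electronic energy between the separate, relaxed molecules of the two sides at B3LYP/6-31G(d)//B3LYP-D3(BJ)/def2-SVP in the gas phase. The calculation ends this row with a reaction energy of 31.8 kcal/mol in electronic energy between the separate, relaxed molecules of the two sides at PBE0-D3(BJ)/def2-SVP//B3LYP-D3(BJ)/def2-SVP in the gas phase.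

Now we go back to the barriers and set each entry beside the level that gave the structures. For the second entry, we look at the dispersion term: at B3LYP-D3(BJ)/def2-SVP, in electronic energy, the D3(BJ) dispersion term moves the barrier, counted from the reactant at its lowest located minimum, by 0.0 kcal/mol, which counts as about the same. Moving along to the third entry, going from B3LYP-D3(BJ)/def2-SVP to B3LYP/6-31G(d)//B3LYP-D3(BJ)/def2-SVP, in electronic energy in the gas phase, moves the barrier, counted from the reactant at its lowest located minimum, by 0.7 kcal/mol, which counts as about the same. And for the final entry on the board, going from B3LYP-D3(BJ)/def2-SVP to PBE0-D3(BJ)/def2-SVP//B3LYP-D3(BJ)/def2-SVP, in electronic energy in the gas phase, raises the barrier, counted from the reactant at its lowest located minimum, by 8.8 kcal/mol.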